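`c1ccc([C:5]2=[N:7][C@H:3](c3ccccn3)[CH2:2]2)cc1`

Study note for later, read straight off the drawing. C5 carries a phenyl group. C3 carries one hydrogen and a pyridine ring, joined through the ring carbon next to the pyridine nitrogen. C2, between C3 and C5, is a methylene carbon with two hydrogens, and N7 carries no group at all. Here is the reaction as drawn: `c1ccc([C:5]2=[N:7][C@H:3](c3ccccn3)[CH2:2]2)cc1>>c1ccc([C:5](/[N:7]=[CH:3]\c2ccccn2)=[CH2:2])cc1`.

The reactant is a four-membered ring with one nitrogen in it, running C5, N7, C3, C2 and back to C5. C5 sits in that ring as a doubly bound carbon with no hydrogen, C3 and C2 are its two saturated carbons, and C3 is the one stereocentre of the molecule.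

No new pair of atoms gets joined in this step. The ring opens at C2-C3, which breaks. C5-N7 drops to a single bond, N7-C3 rises to a double bond and C2-C5 rises to a double bond. What is new in the product is an open chain of C2, C5, N7 and C3 with two double bonds: C2 is a terminal methylene, and C3 is no stereocentre any more.

A card (a summary in numbers, counted over reactions of one class) of this reaction's class rests on 46 reactions that we have computed ourselves; each is, as drawn, a four-electron ring opening of a 1-azetine; without exception they start from a 1-azetine with a methoxy or phenyl group at position 2 and a group at position 4, or a 4-methyl-1-azetine with a second group at position 4; for each the path counted is the one that forms the new carbon-nitrogen double bond in the (Z) form. The setting: electronic energy, ωB97M-V/def2-TZVP//B3LYP-D3(BJ)/def2-SVP, the gas phase; a barrier is measured from the minimum at the reactant end of the path. With 37.6 kcal/mol as their median, eight of ten of the card's barriers fall between 35.7 kcal/mol and 41.6 kcal/mol. The card's test on itself: each member is left out in turn and given the median of the others; the mean absolute error is 1.8 kcal/mol, and 65% of the estimates lie within two kcal/mol. This reaction's own estimate, made without it, is 37.6 kcal/mol. For this reaction the calculation gives a barrier of 39.2 kcal/mol. Among the card's barriers this one lies inside the span that holds eight of ten. By 1.6 kcal/mol the estimate is too low: a miss about as large as the card's mean error, 1.8 kcal/mol. At the saddle point, C2-C3 measures 2.15 Å to 2.19 Å in eight of ten of the card's reactions, 2.17 Å by the card's estimate and 2.16 Å in the calculation.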